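`CC(=O)/[CH:7]=[CH:8]/[CH:1]=[CH2:5].C=C[CH:4]=[O:6]>>C=C[C@@H:4]1[CH2:5][CH:1]=[CH:8][C@@H:7](C(C)=O)[O:6]1`

`C/[CH:7]=[CH:8]/[CH:1]=[CH2:5].C=C[CH:4]=[O:6]>>C=C[C@H:4]1[CH2:5][CH:1]=[CH:8][C@H:7](C)[O:6]1`

The pair shown is made of two reactions of a single class: from left to right as drawn, a hetero-Diels-Alder reaction of a diene with a heterodienophile each time.

The single change between the two structures is the group on C7: the acetyl member carries an acetyl group there, the methyl member a methyl group. On the left-hand side of each reaction stand two molecules. One is an open-chain diene whose four chain carbons run C7, C8, C1, C5, with C5 as a methylene end. The other is the heterodienophile, an aldehyde with carbonyl carbon C4, carbonyl oxygen O6 and a vinyl group on C4. The right-hand side holds one molecule, a six-membered ring of O6, C4, C5, C1, C8 and C7. Two bonds are new there, C5-C4 and C7-O6, and each joins the two molecules of the left-hand side. C5-C1, C8-C7 and C4-O6 each drop to a single bond, and C1-C8 rises to a double bond. The changed group sits directly on an atom whose bonds change. On the left-hand side it is attached to C7, the diene carbon at the other end from C5. On the right-hand side it is attached to C7 as a ring carbon bonded to O6 and C8. The acetyl group is joined to C7 through its carbonyl carbon, and its carbonyl oxygen stands outside the ring.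

Gas phase and electronic energy are common to the four reaction energies; for both members the reaction energy is taken between the separate, relaxed molecules of the two sides, right-hand side less left-hand side; two reaction energies within 1.0 kcal/mol of each other are too close to call; otherwise the more negative one is named as the lower; the same structures, those optimised at B3LYP-D3(BJ)/def2-SVP, are used at both levels.

The acetyl member's reaction energy at M06-2X/def2-TZVP amounts to -22.5 kcal/mol, the methyl member's to -24.6 kcal/mol; the two differ by 2.1 kcal/mol, with the methyl member the lower.

Taken at ωB97M-V/def2-TZVP, the reaction energy is -22.3 kcal/mol in the acetyl member's case and -24.4 kcal/mol in the methyl member's; the two differ by 2.1 kcal/mol, with the methyl member the lower.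

The methyl member's reaction energy less the acetyl member's equals the energy of an exchange on paper, in which the methyl member's reaction runs forwards and the acetyl member's backwards.

Between M06-2X/def2-TZVP and ωB97M-V/def2-TZVP the shifts in reaction energy are +0.2 kcal/mol for the acetyl member, +0.2 kcal/mol for the methyl member; the difference is -2.1 kcal/mol both times: unchanged to the tenth.

From 530 reactions of this class 527 pairs were formed and counted: by size, reaction energies shift by 0.7 kcal/mol in the median and differences change by 0.2 kcal/mol; eight in ten differences change by no more than 0.5 kcal/mol; a lower member can be named at M06-2X/def2-TZVP in 373 pairs: at ωB97M-V/def2-TZVP the same member is lower in 354, the other in none, and the call is too close in 19; this pair is part of that count.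

If a further pair from the class is to be judged, carry the difference at M06-2X/def2-TZVP over unchanged; eight times out of ten the difference at ωB97M-V/def2-TZVP lies within 0.5 kcal/mol of that; in 354 of the 373 ranked pairs the lower member stays the same; for a single reaction energy the median shift is 0.7 kcal/mol, two times the difference's 0.2 kcal/mol or more; the counts compare one setting with the other and give no verdict on either level.

The rule holds exactly here: the difference is the same to the tenth at both settings; the ranking is the same both times: the methyl member lies lower at M06-2X/def2-TZVP and at ωB97M-V/def2-TZVP.

How often such an estimate holds was counted on some computed cases of the class; for further cases it may hold less often.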